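A: The forecaster had the structures, the bonds that change, the level and the medium in front of it, and it saw no number of the calculation. The step as drawn is `[C@@H]1(OC(=O)C)[C@]2([C@@H](OC(C)=O)[C@H](OC(=O)c3ccccc3)C3=C([C@@H]4OC(C)([C@]3(C4)C[C@@H]2C([C@H:1]([CH2:3]1)[O:8][C:4](C)=[O:6])=C)C)C)C>>[C@@H]1(OC(=O)C)[C@@]2(C)[C@H](C[C@]34C(C)(C)O[C@H](C3)C(=C4[C@H]1OC(=O)c1ccccc1)C)C(=C)[CH:1]=[CH:3][C@@H]2OC(=O)C.C[C:4]([OH:6])=[O:8]`.

B: This is a loss of acetic acid from an acetate.

A: C1 carries the acetate through O8, C4 is the acetate carbon and O6 is its carbonyl oxygen. H3 sits on C3, the ring carbon next to C1. O6-H3 forms, while C1-O8 and C3-H3 break. C1-C3 turns into a double bond, O8-C4 becomes a double bond and C4-O6 falls to a single bond.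

B: What did the forecaster make of those structures?

A: The forecaster pictured one concerted act, with O6 reaching for H3 as C1-O8 broke. It reasoned that cleavage of C1-O8 would outrun the transfer of H3. The forecaster expected substantial cationic character on C1.

B: And the height of the barrier?

A: The forecaster judged C1 to be allylic to the exocyclic methylene group, and it expected that pi bond to share the charge. It also reasoned that the new double bond would be conjugated with the methylene group. Both effects should bring the barrier below that of a plain secondary acetate.

B: Was anything expected to work against that?

A: The forecaster thought the acetate beyond C3 would slightly oppose cationic character, and it reasoned that the ring would have to bring a cis hydrogen on C3 within reach of O6. A small entropy change should keep the free energy barrier near the enthalpic one.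

B: What geometry did it picture?

A: Allylic assistance should stretch C1-O8 at the saddle point, and the forecaster expected H3 to be shared between C3 and O6.

B: Now the calculation.

A: The origin of the coordinates and energies is a neural network potential named OrbMol v2. The potential was built to copy ωB97M-V in def2-TZVPD. A small network taught on like steps at the potential's target DFT level adjusted the electronic energies and left the geometries unchanged. The measure is gas-phase free energy (low modes treated after Grimme, at 298 K and 1 atm), from the minimum at the start of the path.

B: What is the barrier?

A: The computation shows a 38.3 kcal/mol barrier. The blind guess of 39.0 kcal/mol for the barrier proved 0.7 kcal/mol too high. The barrier belongs to one initial conformer.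

B: And the energy of the whole step?

A: The step comes with an energy of reaction of -3.3 kcal/mol, between the path's two minima, the products staying together as one complex.

B: Then the bonds.

A: The Wiberg bond orders come from GFN2-xTB. Around the acetate carbon, the saddle point shows C4-O6 with a bond order of 1.44 at the saddle and O8-C4 with a bond order of 1.47. In the ring it shows C1-C3 with a bond order of 1.32. The three bonds to H3 and O8 appear as O6-H3 with a bond order of 0.28, C1-O8 with a bond order of 0.28 and C3-H3 with a bond order of 0.53.

B: What are the lengths, beginning with C3-H3?

A: The reactant has a C3-H3 separation of 1.09 Å at the path's reactant end, and the saddle point has C3-H3 at 1.25 Å in the transition structure.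

B: What about O6-H3?

A: The product has an O6-H3 separation of 0.97 Å in the path's last minimum, and the saddle point has O6-H3 at 1.41 Å at the transition state. The forecast of 1.33 Å for O6-H3 came out 0.08 Å too short.

B: And C1-O8?

A: The reactant has C1-O8 measuring 1.46 Å at the path's start, and the saddle point has C1-O8 of length 2.08 Å in the transition state. The forecast of 2.25 Å for C1-O8 turned out 0.17 Å too long. The thermal terms come from the uncorrected potential.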